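`Br/[CH:2]=[CH:7]/[CH:8]=[CH2:4].O=C1OCC[C:1]1=[CH2:3]`

What does changing the group on C2 of the diene do to the barrier of this addition, and what else moves from member to member?

Start with the drawing, taking the bromo member: `Br/[CH:2]=[CH:7]/[CH:8]=[CH2:4].O=C1OCC[C:1]1=[CH2:3]>>O=C1OCC[C@:1]12[CH2:4][CH:8]=[CH:7][C@H:2](Br)[CH2:3]2`. The diene `[CH2:4]=[CH:8]/[CH:7]=[CH:2]/Br` bears its bromine on C2, a reacting atom at one end of the diene, while C4 at the other end is a bare methylene. The dienophile `[CH2:3]=[C:1]1CCOC1=O` has C3 as a bare methylene, and C1, the atom double-bonded to it, belongs to a five-membered ring and sits next to the ring's carbonyl group. Two bonds form, C4-C1 and C2-C3, and the reacting atoms form a ring of six atoms at the transition state. C1-C3 drops to a single bond. C4-C8 drops to a single bond and C7-C2 drops to a single bond, while C8-C7 rises to a double bond.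

The five members differ in one place, the group on C2. Three carry a single halogen atom there: the bromo member, the chloro member with `C=C/C=C/Cl` and the fluoro member with `C=C/C=C/F`. The nitro member `C=C/C=C/[N+](=O)[O-]` attaches through nitrogen, and the methyl member `C=C/C=C/C` through carbon. In every member the group stands directly on a reacting atom, the one that meets C3.

The forecaster reasoned that the ester group on C1 would make the dienophile the electron-poor molecule, and that a diene richer in electrons should give a lower barrier. The forecaster expected that the methyl group would donate to the diene and give the lowest barrier. The forecaster judged that bromine would deactivate the diene least among the halogens, with chlorine next and fluorine the most. The forecaster thought that the nitro group would pull density out of the diene and give the highest barrier of all.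

The setting, unless another is named: electronic energy, ωB97M-V/def2-TZVP//B3LYP-D3(BJ)/def2-SVP, the gas phase, with a barrier measured from the separated molecules. Each member's transition state is the endo one; the exo paths are not compared here. The blind forecast that the barriers would rise in the order the methyl member, the bromo member, the chloro member, the fluoro member and the nitro member stays open: the calculation does not settle it: in rising order of the barrier in electronic energy above the separated molecules at ωB97M-V/def2-TZVP//B3LYP-D3(BJ)/def2-SVP in the gas phase: the nitro member, 17.9 kcal/mol, and the fluoro member, 18.2 kcal/mol, and the bromo member, 18.4 kcal/mol, and the methyl member, 18.4 kcal/mol, and the chloro member, 18.6 kcal/mol, about the same. Across the series the calculation finds a range of 0.7 kcal/mol between the lowest and the highest value of the barrier in electronic energy above the separated molecules at ωB97M-V/def2-TZVP//B3LYP-D3(BJ)/def2-SVP in the gas phase in the series. Beside it stands a range of 0.9 kcal/mol between the lowest and the highest value of the barrier in electronic energy above the separated molecules at B3LYP-D3(BJ)/def2-SVP in the gas phase in the series.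

Now the reaction energies. The calculation assigns a reaction energy for the bromo member of -49.0 kcal/mol in electronic energy between the separate, relaxed molecules of the two sides at ωB97M-V/def2-TZVP//B3LYP-D3(BJ)/def2-SVP in the gas phase. Next to it comes a reaction energy for the fluoro member of -48.6 kcal/mol in electronic energy between the separate, relaxed molecules of the two sides at ωB97M-V/def2-TZVP//B3LYP-D3(BJ)/def2-SVP in the gas phase. The chloro diene gives a reaction energy for the chloro member of -48.2 kcal/mol in electronic energy between the separate, relaxed molecules of the two sides at ωB97M-V/def2-TZVP//B3LYP-D3(BJ)/def2-SVP in the gas phase. The nitro diene has a reaction energy for the nitro member of -47.6 kcal/mol in electronic energy between the separate, relaxed molecules of the two sides at ωB97M-V/def2-TZVP//B3LYP-D3(BJ)/def2-SVP in the gas phase. That leaves a reaction energy for the methyl member of -46.6 kcal/mol in electronic energy between the separate, relaxed molecules of the two sides at ωB97M-V/def2-TZVP//B3LYP-D3(BJ)/def2-SVP in the gas phase.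

The group stands on C2. The next bond to ask about is C2-C3. The optimised structures have C2-C3 measuring 2.10 Å at the transition state of the fluoro member, C2-C3 measuring 2.12 Å at the transition state of the methyl member and C2-C3 measuring 2.13 Å at the transition state of the bromo member. Beside them stand C2-C3 measuring 2.13 Å at the transition state of the chloro member and C2-C3 measuring 2.13 Å at the transition state of the nitro member.

By bond order is meant the Wiberg bond order in the IAO basis, by charge the IAO charge, at B3LYP-D3(BJ)/def2-SVP. On the atom that bears the group, in rising order of the charge on C2 at the transition state: the bromo member, -0.17 e; the chloro member, -0.11 e; the methyl member, -0.08 e, and the nitro member, -0.08 e, about the same; the fluoro member, 0.19 e.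

How evenly do the two new bonds come along? The computed values are a synchronicity of 0.77 at the transition state of the fluoro member, a synchronicity of 0.78 at the transition state of the methyl member and a synchronicity of 0.80 at the transition state of the bromo member. The remaining two members have a synchronicity of 0.81 at the transition state of the chloro member and a synchronicity of 0.83 at the transition state of the nitro member. The transition state is early in all five members. On average the two forming bonds stand at 35% of their change in bond order at the transition state of the methyl member, and on average the two forming bonds stand at 34% of their change in bond order at the transition state of the fluoro member. One member has a fact of its own: at the transition state of the fluoro member, C2-C3 is further along than C4-C1.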